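At the reactant end of the path every bond still stands as drawn on the left of `N#Cc1ccc([C@@H:6]2[CH:8]=[CH:5][CH2:7][C:9](=O)[O:2]2)cc1>>N#Cc1ccc(/[CH:6]=[CH:8]/[CH:5]=[CH2:7])cc1.O=[C:9]=[O:2]`. The step drawn here, read from left to right, is a retro-hetero-Diels-Alder loss of carbon dioxide from a 3,6-dihydro-2-pyranone to a diene. The reactant, `N#Cc1ccc([C@@H:6]2[CH:8]=[CH:5][CH2:7][C:9](=O)[O:2]2)cc1`, is a cyclic ester. Its six-membered ring holds five carbons and one oxygen, and read around the ring the atoms run O2, C6, C8, C5, C7, C9 and back to O2. C9 is the carbonyl carbon of the ester group: it carries an unlabelled carbonyl oxygen and is bonded to the ring oxygen O2 and to C7. C7 is a methylene carbon, bonded to C9 and C5. C5 and C8 each carry one hydrogen and are joined by the carbon-carbon double bond of the ring. C6 is the stereocentre of the reactant: it carries one hydrogen, the ring oxygen O2, the alkene carbon C8 and an aromatic ring. That aromatic ring bears a cyano group para to C6. Among the atoms that react, the substituents beyond hydrogen are thus the para-cyanophenyl group on C6 and the carbonyl oxygen on C9, while C8, C5 and C7 bear hydrogens alone. Reading across the arrow, two bonds break. C7-C9 breaks, which takes the carbonyl carbon off the carbon chain. C6-O2 breaks, which takes the ring oxygen off the carbon that bears the aromatic ring. The other changes are changes of order among bonds already present in the reactant. O2-C9 rises to a double bond, and C9 with its two oxygens leaves as carbon dioxide, `O=[C:9]=[O:2]`. The four carbons C6, C8, C5 and C7 stay linked in a chain. Within that chain C7-C5 rises to a double bond, C8-C6 rises to a double bond, and C5-C8 drops to a single bond. The chain is now the diene `[CH2:7]=[CH:5]/[CH:8]=[CH:6]/c1ccc(C#N)cc1`, with C7 as its terminal methylene and the aromatic ring on C6 at the other end. The C8-C6 double bond is drawn trans, with the aromatic ring and C5 on opposite sides. C6 ceases to be a stereocentre in the product, where it is a doubly bonded carbon with one hydrogen. Every hydrogen stays on the carbon that carries it in the reactant: one each on C6, C8 and C5, two on C7. The cyano group and the aromatic ring appear unchanged in the diene as drawn. Energies are electronic, at B3LYP-D3(BJ)/def2-SVP in the gas phase, counted from the minimum at the reactant end of the path; how far a bond has come means the share made of its change in Wiberg bond order between the path's two ends. 32.1 kcal/mol up to the saddle point, -6.4 kcal/mol from end to end of the path. The saddle point in numbers: C7-C9 1.73 Å (bond order 0.66) and C6-O2 2.20 Å (bond order 0.26). 52%: so far, on the mean, the two breaking bonds have come at the saddle point; over 409 steps of the class, computed alike, the median is 53%, and the middle eight tenths run from 50% to 56%: this step lies inside that span. Of these steps the half with a reaction energy of -0.4 kcal/mol or under has its saddle points at a median of 53%, the other half at 54%: within a point of each other: in this class the two halves do not part; this step is of the half with the lower reaction energies. Three classes, computed alike and ordered by their median reaction energies, each with that median and, behind it, the median of how far the bonds have come at its saddle points: a diimide reduction of an alkene, 222 steps: -71.4 kcal/mol, 21%; a retro-Diels-Alder loss of an alkene from a bicyclooctadiene to an arene, 43 steps: -10.3 kcal/mol, 50%; this step's class, 409 steps: -0.4 kcal/mol, 53%. Of every 100 steps of this step's class 0 have the bond in C7-C9's place further along at the saddle point, 100 the one in C6-O2's place, and in 0 the two are level or no call can be made; in this step C6-O2 is the further along. Eight of ten or more of the steps of this step's class keep within 3 points of its median; allow for as much on a next step of the class. With the geometries unchanged, a better level, ωB97M-V/def2-TZVP, gives this step a barrier of 39.5 kcal/mol.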